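What the forecaster could see was the drawn step `CCC[C:7](=[O:9])[N:2](C)[Si:1](C)(C)C>>CCC/[C:7]([O:9][Si:1](C)(C)C)=[N:2]\C`, along with the bonds that change, the level and the medium; what it could not see was any number of the calculation. On the left, C7 carries a propyl chain, a double bond to O9 and a single bond to N2. N2 also bears a methyl group, and it is bonded to Si1, the silicon atom of a trimethylsilyl group. On the right, Si1 is bonded to O9 and N2 is doubly bonded to C7. Si1-O9 forms and Si1-N2 breaks, while N2-C7 rises to a double bond and C7-O9 drops to a single bond.

As drawn, from left to right, this step is a 1,3-shift of a silyl group from nitrogen to oxygen.

The forecaster pictured Si1 bridging N2 and O9 during the shift. It reasoned that silicon would expand its coordination and hold two partial bonds at once. It argued that this ability should keep the shift easier than the same shift of a carbon group. The forecaster assumed that the propyl chain would play no special electronic role. It thought that O9 should be a ready acceptor for silicon. The forecaster reasoned that the nitrogen lone pair would become the new double bond as silicon departs. It expected reactant and product to lie close in energy, with the reactant slightly favoured. The forecaster concluded that the transition state should therefore stand roughly midway along the path. It expected a nearly symmetric bridge, with the two bonds to Si1 of equal length at that point. The forecaster also guessed a height for the barrier and a length for each of these two bonds.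

Now the calculation. The path has a single stage, and the saddle point on it has a single imaginary frequency of 168i cm-1. Energies are given in electronic energy at ωB97M-V/def2-TZVP//B3LYP-D3(BJ)/def2-SVP in the gas phase, unless something else is named, and a barrier is counted from the reactant at its lowest located minimum.

How far apart do the two sides of the step lie? The calculation gives a reaction energy of 2.5 kcal/mol in electronic energy between the separate, relaxed molecules of the two sides at ωB97M-V/def2-TZVP//B3LYP-D3(BJ)/def2-SVP in the gas phase. How high is the climb between them? The saddle point stands at a barrier of 15.5 kcal/mol in electronic energy above the reactant at its lowest located minimum at ωB97M-V/def2-TZVP//B3LYP-D3(BJ)/def2-SVP in the gas phase. The blind forecast of 24.0 kcal/mol for the barrier in electronic energy above the reactant at its lowest located minimum at ωB97M-V/def2-TZVP//B3LYP-D3(BJ)/def2-SVP in the gas phase came out 8.5 kcal/mol too high.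

Next come the two bonds to silicon. The nitrogen side of the shift shows Si1-N2 at 1.81 Å at the reactant end of the path and Si1-N2 at 2.05 Å at the transition state. The forecast of 2.05 Å for Si1-N2 came out exactly right, which counts as a hit. On the oxygen side stand Si1-O9 at 1.72 Å at the product end of the path and Si1-O9 at 1.98 Å at the transition state. The forecast of 2.05 Å for Si1-O9 came out 0.07 Å too long, which counts as a hit.

The motion across the saddle point involves both of these bonds: Si1-O9 makes up 55% of the stretching of the two forming and breaking bonds in the imaginary mode, and Si1-N2 makes up 45% of the stretching of the two forming and breaking bonds in the imaginary mode.

How far have the bonds changed by this point? Bond orders are Wiberg bond orders in the IAO basis and charges are IAO charges, at B3LYP-D3(BJ)/def2-SVP. Around silicon the optimised structure has Si1-O9 with a bond order of 0.42 at the transition state and Si1-N2 with a bond order of 0.45. Around carbon it has N2-C7 with a bond order of 1.54 and C7-O9 with a bond order of 1.30. The silicon atom carries Si1 with a charge of 1.19 e at the reactant end of the path and Si1 with a charge of 1.21 e at the transition state. The nitrogen atom carries N2 with a charge of -0.43 e at the reactant end of the path and N2 with a charge of -0.35 e at the transition state.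

In terms of progress, Si1-O9 stands at 57% of its change in bond order, and Si1-N2 stands at 43% of its change in bond order. The two forming and breaking bonds have made 50% of their change in bond order on average. The blind forecast that the transition state would be central holds: the transition state is central.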